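In `N#[C:1][N:8]([N:6]=[NH2+])[CH-:5]N` the central nitrogen N8 carries three groups: the cyano carbon C1, the carbon C5, and the nitrogen N6. C5 is drawn with a negative charge and bears an amino group and one hydrogen. N6 is drawn doubly bonded to a terminal nitrogen that holds the positive charge. The two formal charges sit on opposite arms of N8.

What must change to reach `N#[C:1][CH:5](N)/[N:8]=[N:6]/N`? The cyano group leaves N8 and arrives at the neighbouring carbon. C5-C1 forms and N8-C1 breaks, while C5 and N8 stay bonded to each other. In the product N8-N6 is drawn as a double bond, the terminal nitrogen has become an amino group, and no formal charges remain.

Which atoms take part at the saddle point? C1, C5 and N8 form a three-membered ring there, the cyano carbon being held between the atom it leaves and the atom it joins. N6 lies outside that ring.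

How high is the climb for this shift of the cyano group, and how does the figure depend on the level at which it is evaluated? One convention comes before any energy: what follows is electronic energy at B3LYP-D3(BJ)/def2-SVP in the gas phase wherever nothing else is named, with each barrier counted from the minimum at the reactant end of the path. The saddle point and the minima on both sides were optimised at B3LYP-D3(BJ)/def2-SVP, and every other level is a single point on those structures.

For the geometry's own level, the calculation finds a 27.2 kcal/mol barrier in electronic energy above the minimum at the reactant end of the path at B3LYP-D3(BJ)/def2-SVP in the gas phase. The energy change over the whole step is a reaction energy of -37.1 kcal/mol in electronic energy between the minima at the two ends of the path at B3LYP-D3(BJ)/def2-SVP in the gas phase.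

What does the level named alike, but lacking the dispersion term, give? The single points yield a 27.0 kcal/mol barrier in electronic energy above the minimum at the reactant end of the path at B3LYP/def2-SVP//B3LYP-D3(BJ)/def2-SVP in the gas phase. Set against the geometry's own level, in electronic energy in the gas phase, the change from B3LYP-D3(BJ)/def2-SVP to B3LYP/def2-SVP//B3LYP-D3(BJ)/def2-SVP moves the barrier, counted from the minimum at the reactant end of the path, by 0.2 kcal/mol, which counts as about the same. The two minima are separated here by a reaction energy of -37.4 kcal/mol in electronic energy between the minima at the two ends of the path at B3LYP/def2-SVP//B3LYP-D3(BJ)/def2-SVP in the gas phase.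

What comes out at the remaining level, which has another name in both of its parts? Its single points put a reaction energy of -39.4 kcal/mol in electronic energy between the minima at the two ends of the path at M06-2X/def2-TZVP//B3LYP-D3(BJ)/def2-SVP in the gas phase beside a 30.4 kcal/mol barrier in electronic energy above the minimum at the reactant end of the path at M06-2X/def2-TZVP//B3LYP-D3(BJ)/def2-SVP in the gas phase. As for the shift, in electronic energy in the gas phase, the change from B3LYP-D3(BJ)/def2-SVP to M06-2X/def2-TZVP//B3LYP-D3(BJ)/def2-SVP raises the barrier, counted from the minimum at the reactant end of the path, by 3.2 kcal/mol.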